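Note to self: start with what sits on and next to the reacting atoms in the drawing of this step, `Nc1c[cH:7][n:2][nH]1>>N[c+]1c[c-:7][nH:2][nH]1`. In this step a hydrogen-nitrogen bond forms and a carbon-hydrogen bond breaks; the steps of its class, steps that start from one molecule, taken from two public data sets and computed anew, all share this pattern of bonds between the same elements. The class takes in which changing bonds share an atom and leaves out all else in a structure; in size the members go up to 9 non-hydrogen atoms. The reactant is an aminopyrazole, a five-membered ring of three carbons and two adjacent nitrogens. C7 bears H7, and its ring neighbours are N2 and a carbon with a hydrogen of its own. N2 bears no hydrogen in the reactant; its other ring neighbour is the second nitrogen, which does bear one. The amino group sits on the remaining ring carbon, two ring bonds from C7 one way round and two ring bonds from N2 the other way. C7 and N2 are directly bonded, so the hydrogen changes hands between ring neighbours: C7-H7 breaks and N2-H7 forms. What is new in the product: N2 now bears the former H7, which puts a hydrogen on both ring nitrogens, and C7 is left with no hydrogen and a formal negative charge. The ring carbon bearing the amino group carries a formal positive charge. Both barriers are electronic energies in the gas phase, counted from the minimum at the reactant end of the path, on geometries from B3LYP-D3(BJ)/def2-SVP. Between B3LYP-D3(BJ)/def2-SVP and ωB97M-V/def2-TZVP this step's barrier moves by -2.0 kcal/mol: from 78.1 kcal/mol to 76.1 kcal/mol. The 223 steps of its class computed alike show -0.8 kcal/mol in the median for that change, eight of ten between -2.2 kcal/mol and +1.9 kcal/mol: this step lies inside that span. A median move of -0.8 kcal/mol is less than the scatter around it: the allowance counts for more than the median; take the barrier at B3LYP-D3(BJ)/def2-SVP of a next step computed alike and add the median of its class; the barrier at ωB97M-V/def2-TZVP should lie within 2.7 kcal/mol of that: in the class itself that held for eight of ten or more of the steps. Left as it stands, this step's 78.1 kcal/mol at B3LYP-D3(BJ)/def2-SVP lies 2.0 kcal/mol from its barrier at ωB97M-V/def2-TZVP; with the median added the sum reads 77.3 kcal/mol and misses by 1.2 kcal/mol: within the allowance. The 223 steps counted include this step.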